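Let us stand at the board where the forecaster stood. It can see the two structures, the atoms that carry labels, and the bonds that change. It cannot see any energy, any length at the saddle point or any bond order, and whatever it says about those has to come from the drawing alone. So we draw the drawing first: `C[N+:8](=[CH2:6])[N-:7]C(=O)C(F)(F)F.N#Cc1cccc([C:9]#[CH:3])c1>>C[N:8]1[CH2:6][CH:3]=[C:9](c2cccc(C#N)c2)[N:7]1C(=O)C(F)(F)F`. As drawn, from left to right, this step is a 1,3-dipolar cycloaddition of an azomethine imine to an alkyne. Partner A is `[CH2:6]=[N+:8](C)[N-:7]C(=O)C(F)(F)F`, which bears C6, N7 and N8, and partner B is `[CH:3]#[C:9]c1cccc(C#N)c1`, which bears C3 and C9.

Let us read the structures slowly. In partner A, N8 carries a methyl group and the formal plus charge, and it is doubly bonded to the methylene end C6. Its other neighbour is N7, which carries the formal minus charge and the trifluoroacetyl group. In partner B, the triple bond runs between the terminal carbon C3 and C9, and C9 is the carbon attached to the ring with the cyano group. Two bonds form, C6-C3 and N7-C9, while C6-N8 drops to a single bond and C3-C9 drops to a double bond. The N7-N8 bond stays in place from one side of the arrow to the other. The product as drawn holds a five-membered ring.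

Now the forecaster's reasoning, from these structures alone. The forecaster reasoned that the trifluoroacetyl group would pull the lone pair of N7 into the carbonyl and blunt its nucleophilicity. It reasoned that the cyano-substituted ring would leave the alkyne somewhat electron-poor. The forecaster concluded that neither partner would offer a strongly complementary pairing. It also expected an entropic penalty on top of the electronic barrier. From all this it guessed a free-energy barrier for the step. As for the bonds, the forecaster expected C6-C3 to run ahead, since a bare methylene would meet an open terminal carbon. It expected N7-C9 to trail, since that bond would join a delocalized nitrogen to the carbon bearing the aryl ring. It guessed a length for each of the two bonds, with C6-C3 the shorter. The forecaster concluded that the transition state would be central, with both distances still above their final values.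

Let us turn to the calculation and begin with the height of the climb. To fix our terms, what follows is free energy (harmonic, 1 atm) at ωB97M-V/def2-TZVP on geometries from B3LYP-D3(BJ)/def2-SVP in the gas phase, with each barrier counted from the separated molecules, wherever nothing else is named. Let us take the electronic climb on its own first: the calculation finds a 2.1 kcal/mol barrier at B3LYP-D3(BJ)/def2-SVP in the gas phase, in electronic energy, above the separated molecules. We can split that climb between the two partners and what they gain from each other. The 11.1 kcal/mol of electronic energy to distort partner A, the 8.7 kcal/mol of electronic energy to distort partner B and the electronic interaction energy of -17.7 kcal/mol between them add up to the barrier of 2.1 kcal/mol in electronic energy above the separated molecules at B3LYP-D3(BJ)/def2-SVP in the gas phase. Back in free energy, the step has a 24.5 kcal/mol barrier at ωB97M-V/def2-TZVP//B3LYP-D3(BJ)/def2-SVP in the gas phase, in free energy (harmonic, 1 atm), above the separated molecules. The blind forecast of 26.0 kcal/mol for the barrier in free energy (harmonic, 1 atm) above the separated molecules at ωB97M-V/def2-TZVP//B3LYP-D3(BJ)/def2-SVP in the gas phase was 1.5 kcal/mol too high, which counts as a hit.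

Next we write the frontier orbitals on the board. Partner A has the HOMO of partner A at -7.0 eV at B3LYP-D3(BJ)/def2-SVP and the LUMO of partner A at -2.2 eV at B3LYP-D3(BJ)/def2-SVP. Partner B has the HOMO of partner B at -7.1 eV at B3LYP-D3(BJ)/def2-SVP and the LUMO of partner B at -1.9 eV at B3LYP-D3(BJ)/def2-SVP. Across the pair, the gap from the HOMO of partner A to the LUMO of partner B at B3LYP-D3(BJ)/def2-SVP, 5.0 eV, and the gap from the HOMO of partner B to the LUMO of partner A at B3LYP-D3(BJ)/def2-SVP, 4.9 eV, are about the same. From one end of the step to the other, the computed path comes to a reaction energy of -39.8 kcal/mol at ωB97M-V/def2-TZVP//B3LYP-D3(BJ)/def2-SVP in the gas phase, in free energy (harmonic, 1 atm), between the separate, relaxed molecules of the two sides.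

Now we look at the geometry of the saddle point, one forming bond at a time. The optimised structure has C6-C3 at 2.01 Å at the transition state, against C6-C3 at 1.51 Å at the product end of the path. The blind forecast of 2.20 Å for C6-C3 at the transition state was 0.19 Å too long. The second forming bond stands at N7-C9 at 2.84 Å, against N7-C9 at 1.43 Å at the product end of the path. The blind forecast of 2.55 Å for N7-C9 at the transition state was 0.29 Å too short.

Lengths alone leave open how far each bond has come, so we need a scale for that, and here it is: charges are IAO charges and bond orders are Wiberg bond orders in the IAO basis, at B3LYP-D3(BJ)/def2-SVP. The forming bonds at the saddle point carry a C6-C3 bond order of 0.43 at the transition state and an N7-C9 bond order of 0.10. The bonds of the starting partners carry a C6-N8 bond order of 1.35 and a C3-C9 bond order of 2.45. C6-C3 has covered 42% of the way to its product bond order, and N7-C9 has covered 10% of the way to its product bond order. Along the path the bonds change in one stage, and along the path C6-C3 changes before N7-C9. The structure has a synchronicity of 0.37 at the transition state. The two forming bonds have made 26% of their change in bond order on average at the transition state. On the look of the saddle point, the blind forecast that the transition state would be central does not hold: the saddle point is early.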